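The forecaster's first thought on seeing `C[C:1](=O)[N:5](N)[C:7](=O)[CH:9](C)C` was that the four atoms C1, N5, C7 and C9 would have to close into a small ring at the transition state. Worth writing down what the drawn structures say before going further. In the reactant, N5 carries an amino group and two acyl groups: the acetyl carbon C1 on one side and the carbonyl carbon C7 on the other. C7 in turn holds the isopropyl carbon C9. The products are the ketone `C[C:1](=O)[CH:9](C)C` and the amino isocyanate `N[N:5]=[C:7]=O`. Between the two pictures C9-C1 forms, C9-C7 breaks and N5-C1 breaks, and N5-C7 rises to a double bond.

Now the reasoning toward the barrier. The forecaster reasoned that two strong sigma bonds had to be given up for one sigma bond and one pi bond in return. It reasoned that C9, a saturated secondary carbon, would have to bridge two carbonyl carbons with something like five neighbours. The forecaster expected poor overlap in so small a ring and a very high barrier from that. Some relief was expected too: the forecaster thought the acetyl unit could take on acylium character, and it thought the nitrogen would be helped by the growing cumulene and by the lone pair of the neighbouring amino group. The forecaster judged that a secondary carbon would carry partial charge or radical character better than a methyl group would. These points were expected to trim the estimate a little.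

On the geometry, the forecaster expected N5-C1 to be the more stretched of the two breaking bonds, since it pictured the acyl group coming off readily as an acylium-like unit. C9-C7 was expected to stay partly intact while C9 swung over toward C1, so its guessed length was the shorter one. The forecaster concluded that both breaking bonds would be strongly stretched and that the transition state should be called late.

The saddle point and the energies are the RGD1 data set's: electronic energies at B3LYP-D3/TZVP in the gas phase, each side as the set optimised it, each molecule on its own. The set assigned the saddle point to this reaction with a trained classifier and reports no path followed from it at a DFT level. Bond orders (Wiberg, IAO basis) and IAO charges are ours, at B3LYP-D3(BJ)/def2-SVP on the set's geometries.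

Geometry of the four-membered ring of reacting atoms comes before the energies in these notes. For the carbon-carbon bond that breaks, the optimised saddle point has a C9-C7 distance of 2.36 Å at the transition state; the forecast of 2.00 Å for C9-C7 was 0.36 Å too short. The amide bond is the next one to check, and here the structure shows an N5-C1 distance of 1.61 Å. The forecast of 2.30 Å for N5-C1 was 0.69 Å too long. For completeness, the new bond appears with a C9-C1 distance of 1.92 Å.

The bond orders describe the same picture in another currency: the bond order of N5-C1 at the transition state, 0.64, is larger than that of C9-C7, 0.19. The bond that gains double-bond character appears as N5-C7 with a bond order of 1.54 at the transition state. As shares of each bond's change: C9-C7 has made 80% of its change in bond order, and N5-C1 has made 38% of its change in bond order. For the new bond, C9-C1 has made 57% of its change in bond order. Averaged, the three forming and breaking bonds have made 59% of their change in bond order on average, and the same analysis gives a synchronicity of 0.81 at the transition state. As to where the saddle point sits between the two sides: the blind forecast that the transition state would be late does not hold: the transition state is central.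

Energies to finish. The computed balance between reactant and products is a 29.7 kcal/mol reaction energy. Seen from the other side there is a 60.9 kcal/mol reverse barrier above the separate products. In the forward direction the calculation finds a barrier of 90.6 kcal/mol above the reactant; the blind forecast of 88.0 kcal/mol for the barrier was 2.6 kcal/mol too low.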